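Which bonds change in the step `[H]/N=[CH:3]\[N:6](C)O[C:5](C)=[O:7]>>[H]/N=[CH:3]\[O:7][C@@:5]1(C)O[N:6]1C`, and what barrier does this step carry?

N6-C5 and C3-O7 must form, N6-C3 must break, and C5-O7 drops to a single bond. By its class are meant the steps of two public data sets, computed anew, that share its pattern of bonds formed, broken and changed in order between the same elements.

The reactant is an open chain with no ring, and no atom carries a formal charge in either structure. C3 bears one hydrogen and stands in a double bond to an imine nitrogen, which bears a hydrogen of its own. C3 is also bonded to N6. N6 is a tertiary nitrogen: its three partners are C3, a methyl group and an unlabelled oxygen. That oxygen links N6 to C5 by single bonds. C5 bears a methyl group and the carbonyl oxygen O7, and with these it forms an acetyl group on the unlabelled oxygen.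

The imine unit, made up of C3 with its hydrogen and its imine nitrogen, stays intact and changes its point of attachment from N6 to O7. The unlabelled oxygen stays bonded to both N6 and C5, and the two methyl groups stay where they are. At the saddle point the reacting atoms C3, N6, C5 and O7 form a ring of four atoms.

The new feature of the product is a three-membered ring of C5, N6 and the unlabelled oxygen. C5 now has four single bonds, to its methyl group, O7, N6 and the ring oxygen, and O7 links C5 to C3, which keeps its double bond to the imine nitrogen.

Gas phase, electronic energies, barriers from the minimum at the reactant end of the path; the geometries come from B3LYP-D3(BJ)/def2-SVP.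

Between B3LYP/def2-SVP and B3LYP-D3(BJ)/def2-SVP this step's barrier moves by -0.3 kcal/mol: from 67.4 kcal/mol to 67.1 kcal/mol.

Eight of ten of the 96 steps of its class computed alike show a move between -1.0 kcal/mol and +0.2 kcal/mol, with a median of -0.3 kcal/mol: this step lies inside that span.

Between B3LYP/def2-SVP and B3LYP-D3(BJ)/def2-SVP the class's median move is small, -0.3 kcal/mol: on a next step of this class computed alike it is the allowance that counts: 0.7 kcal/mol around the barrier at B3LYP/def2-SVP with the median added, as in eight of ten or more of these steps.

On this step itself 67.4 kcal/mol with the median added gives 67.1 kcal/mol, 0.0 kcal/mol from the 67.1 kcal/mol at B3LYP-D3(BJ)/def2-SVP: within that allowance; without the median added the miss is 0.3 kcal/mol; this step is itself among the 96 steps counted.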